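`COC(=O)C[N:9]=[N+:5]=[N-:3].CO[C:2](C)=[CH2:8]>>COC(=O)C[N:9]1[N:5]=[N:3][C@@:2](C)(OC)[CH2:8]1`

`COC(=O)C[N:9]=[N+:5]=[N-:3].C[C:2](C)=[CH2:8]>>COC(=O)C[N:9]1[N:5]=[N:3][C:2](C)(C)[CH2:8]1`

The two reactions drawn here belong to one class: read from left to right, each is a 1,3-dipolar cycloaddition of an azide to an alkene.

The azide is the same in the methoxy member and the methyl member: a chain of three nitrogens, N9, N5 and N3, with a methylene group on N9 and a methyl ester on that methylene. The alkene partner also has a common part, a methylene end, C8, double-bonded to C2. In both reactions two new bonds form, N9-C8 at one end of the azide and N3-C2 at the other. No bond breaks outright as drawn. C8-C2 drops to a single bond, and N9-N5 drops to a single bond.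

One group on C2 is changed. C2 carries a methyl group in both reactions. Its second group is a methoxy group, joined through oxygen, in the methoxy member, and another methyl group in the methyl member. This group sits directly on C2, an atom of the new N3-C2 bond, and next to C8.

Each product is a triazoline, a five-membered ring of N9, N5, N3, C2 and C8, with a double bond between N5 and N3 and the ester side chain on N9. In the methoxy member's product, C2 is a stereocentre bearing methyl and methoxy; in the methyl member's product, it bears two methyl groups.

Which barrier is the lower is said only for gaps over 1.0 kcal/mol; either member's barrier starts from the separated molecules; the geometries come from B3LYP-D3(BJ)/def2-SVP for both levels; the numbers compared are electronic energies in the gas phase. At B3LYP/def2-SVP the calculation gives 24.9 kcal/mol for the methoxy member and 22.1 kcal/mol for the methyl member; between the two lies a gap of 2.8 kcal/mol, the methyl member being the lower. At B3LYP-D3(BJ)/def2-SVP one finds a barrier of 17.4 kcal/mol for the methoxy member and of 14.2 kcal/mol for the methyl member; the methyl member's is the lower by 3.2 kcal/mol. The methoxy member's barrier moves by -7.5 kcal/mol from B3LYP/def2-SVP to B3LYP-D3(BJ)/def2-SVP, the methyl member's by -7.9 kcal/mol; the gap, the methyl member's barrier less the methoxy member's, goes from -2.8 kcal/mol to -3.2 kcal/mol: a move of 0.4 kcal/mol. Taking the counted pairs of the class together, 648 pairs of 640 reactions, the sizes of the moves have these medians: 7.5 kcal/mol for a barrier, 0.6 kcal/mol for a gap; for eight of ten gaps the move is 1.2 kcal/mol or less; where the gap is called at B3LYP/def2-SVP, in 355 pairs, the order holds at B3LYP-D3(BJ)/def2-SVP in 294, turns in 1 and is too close to call in 60; this pair is among those counted. Where a further pair of the class comes in, the gap at B3LYP/def2-SVP carries over to B3LYP-D3(BJ)/def2-SVP as it is, within 1.2 kcal/mol in eight cases of ten; a barrier by itself moves by 7.5 kcal/mol in the median, at least twice as far as a gap (0.6 kcal/mol); these numbers leave aside how near either level comes to the truth. With 0.4 kcal/mol, the move of this pair's gap lies within the allowance of 1.2 kcal/mol; the pair's order holds: the methyl member has the lower barrier at B3LYP/def2-SVP and at B3LYP-D3(BJ)/def2-SVP.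

How often such an estimate holds was counted on some computed cases of the class; for further cases it may hold less often.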